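`[Pd:2]([C@H:4](C(OC)=O)[CH2:1]c1c(C(=O)c2cccs2)cc2cc(oc2c1Cl)C(=O)O)([Br:5])<-[P:3](C(C)(C)C)(C(C)(C)C)C(C)(C)C`

On both sides of this step Pd2 keeps P3 with its tert-butyl groups and keeps Br5, and the organic fragment keeps every ring and every substituent. The methyl ester stays on C4, and the benzofuran stays on C1 through a carbon of its benzene ring. One neighbouring ring carbon carries the chlorine, the other carries the ketone leading to the thiophene, and the carboxylic acid sits on the furan ring beside its oxygen. Here is the step.

`[Pd:2]([C@H:4](C(OC)=O)[CH2:1]c1c(C(=O)c2cccs2)cc2cc(oc2c1Cl)C(=O)O)([Br:5])<-[P:3](C(C)(C)C)(C(C)(C)C)C(C)(C)C>>[PdH:2]<-1(<-[P:3](C(C)(C)C)(C(C)(C)C)C(C)(C)C)(<-[CH:4](=[CH:1]1c1c(C(=O)c2sccc2)cc2cc(oc2c1Cl)C(=O)O)C(OC)=O)[Br:5]`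

The step is the loss of a beta hydrogen from a palladium alkyl to the metal. The shapes and energies we walk through are computed ones. Behind energies and structures stands OrbMol v2 (a neural network potential). We read the metal first. At the start Pd2 holds tri-tert-butylphosphine and bromide. C4 carries Pd2, the ester and its own hydrogen, while its neighbour C1 carries H1, a second hydrogen position filled by nothing else, and the aryl ring. By the drawing, Pd2-H1 forms, and C1-H1 breaks; C1 joins Pd2 as part of the bound alkene.

Now we put the open matters as questions. Does anything at C1 already touch the metal before H1 travels? At the start H1 and C1 are held by Pd2 in an agostic contact that is not drawn. How do the atoms lie around Pd2? On Pd2, C4 lies opposite P3 at the start and the former H1 opposite Br5 at the end, and no rearranged form was examined. Which way do the ester and the aryl ring face on the new alkene? The bound alkene ends with its two groups on opposite sides of the double bond.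

We turn to the shape at the three points, starting with the travelling hydrogen. C1-H1 is 1.19 Å in the first minimum and 1.67 Å in the transition structure. At the transition state Pd2-H1 is 1.53 Å, in the second minimum 1.51 Å. We follow the carbon frame and its contacts with the metal. Pd2-C1 is 2.32 Å in the first minimum and 2.24 Å in the transition state. Pd2-C4 moves from 2.04 Å in the first minimum to 2.16 Å in the transition structure and to 2.30 Å in the second minimum. C4-C1 runs from 1.48 Å through 1.41 Å at the saddle point to 1.37 Å. Next we read the ligands that stay. Pd2-P3 runs from 2.40 Å through 2.34 Å at the saddle point to 2.30 Å. Pd2-Br5 is 2.52 Å at the transition state, against 2.46 Å in the first minimum and 2.56 Å in the second minimum. We look last at the triangle of moving atoms. The angle C1-H1-Pd2 is 89° at the transition state and 75° in the second minimum.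

Now we draw the energy axis on the board. OrbMol v2 aims to copy ωB97M-V/def2-TZVPD, and a small network trained at that level on like steps corrected the electronic energies. We mark the starting complex at the foot of that axis. Energies are gas-phase electronic energy, measured from the starting minimum. H1 crosses to Pd2 over a 3.8 kcal/mol barrier. The barrier belongs to a single starting conformer. The second minimum sits 2.2 kcal/mol above the first. Our last lines on the board concern the energy scale itself. In one direction, forward or back, the barrier lies near the method's error. The electronic energies contain no zero-point energy, while a hydrogen moves in this step.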